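`O=[S@:6](Cc1ccccc1)[O:7][CH2:5][C:8](Cl)=[CH2:3]`

Let us start with what sits on the reacting atoms. Sulfur S6 carries a benzyl group, a doubly bonded oxygen and O7. O7 is bonded to the methylene carbon C5, and C5 is joined to C8, which bears the chlorine and a double bond to the terminal methylene carbon C3. Here is the step as drawn: `O=[S@:6](Cc1ccccc1)[O:7][CH2:5][C:8](Cl)=[CH2:3]>>O=[S:6](Cc1ccccc1)([CH2:3][C:8](Cl)=[CH2:5])=[O:7]`. As drawn, from left to right, this step is a [2,3] rearrangement of an allyl sulfinate to an allyl sulfone.

Reading across the arrow, we see C3-S6 form and C5-O7 break. C3-C8 drops to a single bond, while C8-C5 and O7-S6 each rise to a double bond. At the saddle point the reacting atoms form a ring of five atoms. In the calculation, the saddle point and the minima on both sides are optimised at B3LYP-D3(BJ)/def2-SVP, and every other level is a single point on those structures. So we have three questions on the board. How high does this saddle point stand? What does the reaction energy come to? And how far do these numbers differ from level to level?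

Unless something else is named, an energy here is an electronic energy at B3LYP-D3(BJ)/def2-SVP in the gas phase and a barrier is counted from the reactant at its lowest located minimum. For the saddle point, the calculation gives a barrier of 36.4 kcal/mol above the reactant at its lowest located minimum, in electronic energy at B3LYP-D3(BJ)/def2-SVP in the gas phase. A single point with the dispersion term removed returns a barrier of 35.9 kcal/mol above the reactant at its lowest located minimum, in electronic energy at B3LYP/def2-SVP//B3LYP-D3(BJ)/def2-SVP in the gas phase. A change of basis set alone gives a barrier of 28.6 kcal/mol above the reactant at its lowest located minimum, in electronic energy at B3LYP-D3(BJ)/def2-TZVP//B3LYP-D3(BJ)/def2-SVP in the gas phase. A change of functional at that basis set gives a barrier of 30.2 kcal/mol above the reactant at its lowest located minimum, in electronic energy at PBE0-D3(BJ)/def2-TZVP//B3LYP-D3(BJ)/def2-SVP in the gas phase. The remaining single point, with a functional and a basis set of its own, gives a barrier of 43.3 kcal/mol above the reactant at its lowest located minimum, in electronic energy at M06-2X/6-31G(d)//B3LYP-D3(BJ)/def2-SVP in the gas phase.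

Now the product against the reactant, in the same sequence. We begin with a reaction energy that comes to 3.6 kcal/mol between the reactant and the product, each at its lowest located minimum, in electronic energy at B3LYP-D3(BJ)/def2-SVP in the gas phase. With the dispersion term removed we have a reaction energy that comes to 2.1 kcal/mol between the reactant and the product, each at its lowest located minimum, in electronic energy at B3LYP/def2-SVP//B3LYP-D3(BJ)/def2-SVP in the gas phase. The change of basis set alone gives a reaction energy that comes to -10.9 kcal/mol between the reactant and the product, each at its lowest located minimum, in electronic energy at B3LYP-D3(BJ)/def2-TZVP//B3LYP-D3(BJ)/def2-SVP in the gas phase. The change of functional at that basis set gives a reaction energy that comes to -14.6 kcal/mol between the reactant and the product, each at its lowest located minimum, in electronic energy at PBE0-D3(BJ)/def2-TZVP//B3LYP-D3(BJ)/def2-SVP in the gas phase. The remaining single point gives a reaction energy that comes to 1.9 kcal/mol between the reactant and the product, each at its lowest located minimum, in electronic energy at M06-2X/6-31G(d)//B3LYP-D3(BJ)/def2-SVP in the gas phase.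

How far does each barrier stand from the one at the level of the geometry? Take the dispersion term first: at B3LYP-D3(BJ)/def2-SVP, in electronic energy, the D3(BJ) dispersion term moves the barrier, counted from the reactant at its lowest located minimum, by 0.5 kcal/mol: the two values count as about the same. For the change of basis set, from B3LYP-D3(BJ)/def2-SVP to B3LYP-D3(BJ)/def2-TZVP//B3LYP-D3(BJ)/def2-SVP the barrier, counted from the reactant at its lowest located minimum, falls by 7.8 kcal/mol; both barriers are in electronic energy in the gas phase. For the next single point, from B3LYP-D3(BJ)/def2-SVP to PBE0-D3(BJ)/def2-TZVP//B3LYP-D3(BJ)/def2-SVP the barrier, counted from the reactant at its lowest located minimum, falls by 6.2 kcal/mol; both barriers are in electronic energy in the gas phase. And for the remaining one, from B3LYP-D3(BJ)/def2-SVP to M06-2X/6-31G(d)//B3LYP-D3(BJ)/def2-SVP the barrier, counted from the reactant at its lowest located minimum, rises by 6.9 kcal/mol; both barriers are in electronic energy in the gas phase.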